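Notes to self on the cyano shift in `[CH:6]#[C:3][C@H:5](N)[C:9]#[N:2]`, going to `[C-]#[N+]C=C=CN`. What the forecaster could see: the two drawn structures, the list of bonds that change, the method and the medium. What it could not see: any energy, any length, any bond order or charge.

Reading the drawing first. C5 carries the amino group, the cyano group through C9, and the alkyne through C3. C6 is the terminal alkyne carbon. In the product the cyano unit sits at the other end of the three-carbon chain and is attached through nitrogen. C5-C9 breaks. C6-N2 forms. The alkyne C3-C6 drops to a double bond and C5-C3 rises to a double bond, which gives the allene. With labels: `N[C@H:5]([C:9]#[N:2])[C:3]#[CH:6]>>N[CH:5]=[C:3]=[CH:6][N+:2]#[C-:9]`. The reacting atoms C5, C9, N2, C6 and C3 close a ring of five atoms at the transition state.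

Now the forecast, kept short. The forecaster pictured the cyano unit sliding across the chain in one go. It reasoned that the amino lone pair would take up the positive charge developing on C5 as the cyano unit leaves, and that this help should make the step feasible at all. The forecaster thought the step would still be expensive, since a strong bond to the cyano carbon has to be given up. From that it guessed its barrier. The forecaster argued that a costly step with ion-pair character should have a late transition state. On the geometry it expected the breaking bond to be clearly stretched, and it expected the new bond to nitrogen to be fairly short already.

On to the calculation, geometry first. At the start the optimised structure has C5-C9 at 1.49 Å at the reactant end of the path. The saddle point shows C5-C9 at 2.64 Å at the transition state. The forecast of 2.25 Å for C5-C9 is 0.39 Å shorter than the calculated value. The other end of the cyano unit comes next, with C6-N2 at 2.46 Å. For this contact, the forecast of 1.95 Å for C6-N2 is 0.51 Å shorter than the calculated value. For reference, the finished bond is C6-N2 at 1.39 Å at the product end of the path.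

How far has each bond come? A convention before anything else: the bond orders are of Wiberg's kind, in the IAO basis and the charges are IAO charges, at B3LYP-D3(BJ)/def2-SVP. The saddle point has C5-C9 with a bond order of 0.13 at the transition state and C6-N2 with a bond order of 0.11. Put as progress, C5-C9 has covered 87% of the way to its product bond order, whereas C6-N2 has covered 10% of the way to its product bond order. The chain itself shows C5-C3 with a bond order of 1.23 and C3-C6 with a bond order of 2.53, and inside the migrating unit there is C9-N2 with a bond order of 2.82. As for the sequence, along the path C6-N2 lags behind C5-C9, and the path has a single stage. The averaged measure: on average the two forming and breaking bonds stand at 48% of their change in bond order at the transition state. On where that places the saddle point, the blind forecast that the transition state would be late does not hold: the saddle point is central.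

Charges, each atom at both points so I can compare later. The cyano carbon goes from a charge of 0.10 e on C9 at the reactant end of the path to a charge of -0.35 e on C9 at the transition state. Its nitrogen goes from a charge of -0.22 e on N2 at the reactant end of the path to a charge of -0.41 e on N2 at the transition state. The carbon it leaves has a charge of -0.02 e on C5 at the reactant end of the path and then a charge of 0.16 e on C5 at the transition state. The carbon it heads for has a charge of -0.19 e on C6 at the reactant end of the path and then a charge of 0.04 e on C6 at the transition state.

Energies last. Convention: what follows is electronic energy at ωB97M-V/def2-TZVP on geometries from B3LYP-D3(BJ)/def2-SVP in the gas phase wherever nothing else is named, with each barrier counted from the minimum at the reactant end of the path. Between the two ends the calculation finds a reaction energy of 10.3 kcal/mol in electronic energy between the minima at the two ends of the path at ωB97M-V/def2-TZVP//B3LYP-D3(BJ)/def2-SVP in the gas phase. Across the three methods, the barrier in electronic energy above the minimum at the reactant end of the path in the gas phase, always with the saddle point and the minima on both sides as optimised at B3LYP-D3(BJ)/def2-SVP, comes to 63.8 kcal/mol at B3LYP-D3(BJ)/def2-SVP, 66.8 kcal/mol at M06-2X/def2-TZVP and 64.1 kcal/mol at ωB97M-V/def2-TZVP. The blind forecast of 42.0 kcal/mol for the barrier in electronic energy above the minimum at the reactant end of the path at ωB97M-V/def2-TZVP//B3LYP-D3(BJ)/def2-SVP in the gas phase lies 22.1 kcal/mol under the calculated value.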